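`CC[C@@:2]1(c2cccc(C#N)c2)[CH2:1][C:7](=O)[O:8]1`

On a drawing of this lactone, C2 is the busy carbon: it carries an ethyl group and an aryl ring with a cyano group in the meta position. C2 is also bonded to C1, the ring methylene, and to O8, the ring oxygen. C7 is the carbonyl carbon, bonded to both C1 and O8. The reactant has a four-membered lactone ring. The step as drawn is `CC[C@@:2]1(c2cccc(C#N)c2)[CH2:1][C:7](=O)[O:8]1>>CC[C:2](c1cccc(C#N)c1)=[CH2:1].O=[C:7]=[O:8]`. As drawn, from left to right, this step is a loss of carbon dioxide from a beta-lactone ([2+2] cycloreversion to an alkene). Two bonds break, C1-C7 and C2-O8. C1-C2 rises to a double bond, and O8-C7 rises to a double bond as well.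

How high should that climb be? The forecaster reasoned that C2-O8 would break ahead of C1-C7, so that C2 would take on positive character. It thought that the ethyl group and the aryl ring would both steady that charge. The meta cyano group was thought to blunt the help of the ring somewhat. The forecaster concluded that the barrier should lie below that of the unsubstituted four-membered lactone. On the energy of the whole step, the forecaster judged that opening the small ring and making carbon dioxide would outweigh the loss of the ester link. It expected the conjugated alkene to add a little extra and the step to run downhill in electronic energy.

Now for the numbers. Unless something else is named, an energy here is an electronic energy at ωB97M-V/def2-TZVP on geometries from B3LYP-D3(BJ)/def2-SVP in the gas phase, and a barrier is counted from the reactant at its lowest located minimum. The calculation gives this step a 39.4 kcal/mol barrier in electronic energy above the reactant at its lowest located minimum at ωB97M-V/def2-TZVP//B3LYP-D3(BJ)/def2-SVP in the gas phase. The blind forecast of 34.0 kcal/mol for the barrier in electronic energy above the reactant at its lowest located minimum at ωB97M-V/def2-TZVP//B3LYP-D3(BJ)/def2-SVP in the gas phase lies 5.4 kcal/mol under the calculated value.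

A chemist planning a reaction wants the other kinds of energy too, so take them in turn. Next on the ladder comes a 37.2 kcal/mol barrier in electronic energy with zero-point energy above the reactant at its lowest located minimum at ωB97M-V/def2-TZVP//B3LYP-D3(BJ)/def2-SVP in the gas phase. Enthalpy gives a 37.5 kcal/mol barrier in enthalpy above the reactant at its lowest located minimum at ωB97M-V/def2-TZVP//B3LYP-D3(BJ)/def2-SVP in the gas phase. The quantity that goes into a rate comes next, the gap between the reactant and the saddle point once temperature is counted in. The plain harmonic count gives a 36.4 kcal/mol barrier in free energy (harmonic, 1 atm) above the reactant at its lowest located minimum at ωB97M-V/def2-TZVP//B3LYP-D3(BJ)/def2-SVP in the gas phase. A change of standard state gives a 36.4 kcal/mol barrier in free energy (harmonic, 1 M) above the reactant at its lowest located minimum at ωB97M-V/def2-TZVP//B3LYP-D3(BJ)/def2-SVP in the gas phase. The treatment of low modes brings a 36.6 kcal/mol barrier in free energy (low modes after Grimme, 1 atm) above the reactant at its lowest located minimum at ωB97M-V/def2-TZVP//B3LYP-D3(BJ)/def2-SVP in the gas phase. With the standard state changed once again, the figure to carry away is a 36.6 kcal/mol barrier in free energy (low modes after Grimme, 1 M) above the reactant at its lowest located minimum at ωB97M-V/def2-TZVP//B3LYP-D3(BJ)/def2-SVP in the gas phase.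

Then there is the question of where the count starts. Back in electronic energy, the path has its own starting point, with a 38.7 kcal/mol barrier in electronic energy above the minimum at the reactant end of the path at ωB97M-V/def2-TZVP//B3LYP-D3(BJ)/def2-SVP in the gas phase.

What remains is where the step leads. The path closes with a -11.0 kcal/mol reaction energy in electronic energy between the minima at the two ends of the path at ωB97M-V/def2-TZVP//B3LYP-D3(BJ)/def2-SVP in the gas phase. The cheaper level gives a -13.8 kcal/mol reaction energy in electronic energy between the minima at the two ends of the path at B3LYP-D3(BJ)/def2-SVP in the gas phase. The products show a -6.7 kcal/mol reaction energy in electronic energy between the separate, relaxed molecules of the two sides at ωB97M-V/def2-TZVP//B3LYP-D3(BJ)/def2-SVP in the gas phase. The blind forecast of -16.0 kcal/mol for the reaction energy in electronic energy between the separate, relaxed molecules of the two sides at ωB97M-V/def2-TZVP//B3LYP-D3(BJ)/def2-SVP in the gas phase lies 9.3 kcal/mol under the calculated value.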